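`CN(C)C(=O)[C:3]1=[C:4](Cl)[C:1](=[O:7])[C:6](=[O:9])[O:5]1`

Let us stand at the board and look at the ring. It is a five-membered ring of four carbons and one oxygen. C3 carries the dimethylamide group and is bonded to the ring oxygen O5. C4, its neighbour across the ring double bond, carries the chlorine. C1 and C6 are two adjacent carbonyl carbons, with O7 on C1 and O9 on C6, and C6 is also bonded to O5. We write the step out in full: `CN(C)C(=O)[C:3]1=[C:4](Cl)[C:1](=[O:7])[C:6](=[O:9])[O:5]1>>CN(C)C(=O)[C:3]([C:4](Cl)=[C:1]=[O:7])=[O:5].[C-:6]#[O+:9]`. The step drawn here, read from left to right, is a loss of carbon monoxide from a furan-2,3-dione to an alpha-oxoketene.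

Reading across the arrow, O5-C6 and C6-C1 break, so C6 leaves with O9 as a separate molecule. O5-C3 rises to a double bond, C1-C4 rises to a double bond, C6-O9 rises to a triple bond, and C4-C3 drops to a single bond. The chlorine stays on C4, and the dimethylamide group stays on C3.

How high is the saddle point on the way there? And when we say "the barrier", from which point do we count, and at which level? We fix our terms: what follows is electronic energy at ωB97M-V/def2-TZVP on geometries from B3LYP-D3(BJ)/def2-SVP in the gas phase wherever nothing else is named, with each barrier counted from the reactant at its lowest located minimum. On that footing the step carries a barrier of 27.9 kcal/mol in electronic energy above the reactant at its lowest located minimum at ωB97M-V/def2-TZVP//B3LYP-D3(BJ)/def2-SVP in the gas phase.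

There is one molecule on the left and no partner, so where else can the count begin? The path has a minimum at its reactant end, and that is a starting point of its own. Counted from there, the step carries a barrier of 27.9 kcal/mol in electronic energy above the minimum at the reactant end of the path at ωB97M-V/def2-TZVP//B3LYP-D3(BJ)/def2-SVP in the gas phase.

Now we keep the geometries and change the level. The barrier in electronic energy above the reactant at its lowest located minimum in the gas phase, always with the saddle point and the minima on both sides as optimised at B3LYP-D3(BJ)/def2-SVP, comes to 28.1 kcal/mol at B3LYP-D3(BJ)/def2-SVP, 27.9 kcal/mol at M06-2X/6-311+G(d,p), 35.0 kcal/mol at PBE0-D3(BJ)/def2-SVP, 29.3 kcal/mol at ωB97X-D/6-311+G(d,p) and 27.9 kcal/mol at ωB97M-V/def2-TZVP. We go along that line entry by entry. Set against B3LYP-D3(BJ)/def2-SVP, M06-2X/6-311+G(d,p)//B3LYP-D3(BJ)/def2-SVP moves the barrier, counted from the reactant at its lowest located minimum, by 0.1 kcal/mol, which counts as about the same, both in electronic energy in the gas phase. Next along the line, set against B3LYP-D3(BJ)/def2-SVP, PBE0-D3(BJ)/def2-SVP//B3LYP-D3(BJ)/def2-SVP raises the barrier, counted from the reactant at its lowest located minimum, by 7.0 kcal/mol, both in electronic energy in the gas phase. For the remaining entry, set against B3LYP-D3(BJ)/def2-SVP, ωB97X-D/6-311+G(d,p)//B3LYP-D3(BJ)/def2-SVP raises the barrier, counted from the reactant at its lowest located minimum, by 1.3 kcal/mol, both in electronic energy in the gas phase.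

Where does the step lead? On the right of the arrow stand `CN(C)C(=O)C(=O)C(Cl)=C=O` and `[C-]#[O+]`. The step has a 20.4 kcal/mol reaction energy in electronic energy between the minima at the two ends of the path at B3LYP-D3(BJ)/def2-SVP in the gas phase. The step shows a 14.1 kcal/mol reaction energy in electronic energy between the minima at the two ends of the path at ωB97M-V/def2-TZVP//B3LYP-D3(BJ)/def2-SVP in the gas phase.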